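Which bonds have to be made and broken, and between which atoms, in `C[N+:1]([C-:4](OC(F)(F)F)[CH:6]=[CH2:3])=[CH2:5]>>C[N:1]1[C:4](OC(F)(F)F)=[CH:6][CH2:3][CH2:5]1`? C5-C3 has to be made, while C4-C6, N1-C5 and C6-C3 each change their order.

The step drawn here, read from left to right, is a 1,5-electrocyclisation of a C-vinyl azomethine ylide.

What is the reactant? It is an open chain of five atoms that runs C5, N1, C4, C6, C3. As drawn, it carries a formal positive charge on N1 and a formal negative charge on C4. Each end of the chain is a methylene end: C5 is joined to N1 by a double bond, and C3 is joined to C6 by a double bond.

What sits on the chain besides these atoms? N1 bears a methyl group. C4 bears the trifluoromethoxy group through its oxygen atom. C6 bears one hydrogen. C4 has no hydrogen, and its three bonds as drawn go to N1, C6 and that oxygen.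

What changes along the chain? C5-C3 forms, joining the two methylene ends, so a ring closes. N1-C5 drops to a single bond. C6-C3 drops to a single bond. C4-C6 rises to a double bond. No bond is marked as breaking outright, and no atom or group leaves the molecule.

What is new in the product? `C[N:1]1[CH2:5][CH2:3][CH:6]=[C:4]1OC(F)(F)F` is a neutral five-membered ring with its one double bond between C4 and C6. C4 now bears the trifluoromethoxy group on that double bond, N1 is a ring amine nitrogen with its methyl group, and C3 and C5 are now ring methylene carbons.

Gas phase, electronic energies, barriers from the reactant at its lowest located minimum; the geometries come from B3LYP-D3(BJ)/def2-SVP. 10.5 kcal/mol at B3LYP/def2-SVP, 10.4 kcal/mol at B3LYP-D3(BJ)/def2-SVP: this step's barrier moves by -0.1 kcal/mol between the two. The 93 steps of its class computed alike show -0.5 kcal/mol in the median for that change, eight of ten between -1.0 kcal/mol and +0.1 kcal/mol: this step lies inside that span. The class's median move, -0.5 kcal/mol, is small: what counts on a next step of this class computed alike is the allowance: the barrier at B3LYP/def2-SVP with the median added came within 0.6 kcal/mol of the barrier at B3LYP-D3(BJ)/def2-SVP in eight of ten or more of these steps. For this step the sum is 10.0 kcal/mol and the barrier at B3LYP-D3(BJ)/def2-SVP 10.4 kcal/mol: 0.4 kcal/mol apart, within the allowance; without the median added the miss is 0.1 kcal/mol; this step is one of the 93 steps counted.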